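`C/[N:9]=[CH:8]/[C:1](C1CCC1)=[C:4](C)[CH3:2]>>C[NH:9]/[CH:8]=[C:1](/C1CCC1)[C:4](C)=[CH2:2]`

`C/[N:9]=[CH:8]/[C:1](C#N)=[C:4](C)[CH3:2]>>C[NH:9]/[CH:8]=[C:1](/C#N)[C:4](C)=[CH2:2]`

One class holds both reactions shown: taken from left to right as drawn, either one is a [1,5] sigmatropic shift of hydrogen from a methyl group, cis to the imine carbon and facing the lone pair of nitrogen, to the nitrogen of a 1-azadiene, giving a dienamine.

Same in both reactions: the five-atom chain N9, C8, C1, C4, C2, the methyl group on N9, the second methyl group on C4, and H2 itself. Left-hand side of each: an azadiene, with N9 double-bonded to C8, C8 single-bonded to C1, C1 double-bonded to C4, C4 single-bonded to C2, and H2 on C2, a methyl carbon there. Right-hand side of each: a dienamine, with the former H2 on N9 and C2 a methylene end. Bond changes, once for both: H2-N9 forms and H2-C2 breaks. C2-C4 rises to a double bond, C1-C8 rises to a double bond, C4-C1 drops to a single bond, and C8-N9 drops to a single bond. The one group that differs is the group on C1: in the cyclobutyl member a four-membered carbon ring, bound through one ring carbon, and in the cyano member a cyano group, bound through its carbon. It sits on C1 on the left and on the right, so it stands on an atom whose bonds change. C1 carries neither H2-N9 nor H2-C2: N9 and C2 each lie two bonds from it.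

The four reaction energies are computed at B3LYP-D3(BJ)/def2-SVP for the gas phase; the same structures, optimised at B3LYP-D3(BJ)/def2-SVP, are used for both kinds of energy, and the harmonic frequencies come from that level; reaction energies are ranked with their signs, the more negative being the lower, and not ranked at 1.0 kcal/mol or less apart; both reaction energies are defined alike: the difference between the reactant and the product, each at its lowest located minimum, with the left-hand side subtracted; each free energy is that of ideal gases at 1 atm and 298.15 K.

Taken in electronic energy, the reaction energy is 1.5 kcal/mol in the cyclobutyl member's case and 0.0 kcal/mol in the cyano member's: a difference of 1.5 kcal/mol, and the cyano member lies lower.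

In free energy the cyclobutyl member shows a reaction energy of 3.8 kcal/mol, the cyano member one of 1.1 kcal/mol: the cyano member is lower in reaction energy by 2.7 kcal/mol.

On paper, the cyano member's reaction forwards and the cyclobutyl member's backwards add up to an exchange, whose energy is the cyano member's reaction energy less the cyclobutyl member's.

The shifts from electronic energy to free energy are +2.3 kcal/mol (the cyclobutyl member) and +1.1 kcal/mol (the cyano member); the difference was -1.5 kcal/mol and becomes -2.7 kcal/mol: a change of 1.2 kcal/mol.

From 120 reactions of this class 146 pairs were formed and counted: the median shift of a reaction energy is 1.1 kcal/mol in size, the median change of a difference 0.5 kcal/mol; eight in ten differences change by 0.9 kcal/mol or less; for the 95 pairs that can be ranked in electronic energy, the ranking in free energy is the same in 80, reversed in none and too close to call in 15; this pair was itself counted for the class.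

If a further pair from the class is to be judged, no correction is applied: the difference in electronic energy is taken over in free energy, and eight times out of ten that misses by 0.9 kcal/mol or less; the lower member stays the lower in 80 of 95 pairs that can be ranked; single reaction energies are shifted at least twice as much, 1.1 kcal/mol against 0.5 kcal/mol in the median; the 0.9 kcal/mol reflects how the differences scatter, not how accurate the harmonic treatment is.

Held against that rule, this pair's difference changes by 1.2 kcal/mol, outside the rule's 0.9 kcal/mol; in electronic energy as in free energy, the lower reaction energy belongs to the cyano member.

How often such an estimate holds was counted on some computed cases of the class; for further cases it may hold less often.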